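`Fc1ccccc1[C:5](=[S:9])[O:3][c:7]1ccccc1`

I start at C5. It carries a fluorinated phenyl ring, with the fluorine on the ring carbon next to the one bonded to C5. C5 is doubly bonded to S9 and singly bonded to O3. O3 holds a further phenyl ring through C7, and that ring carries no substituent. Here is the step: `Fc1ccccc1[C:5](=[S:9])[O:3][c:7]1ccccc1>>Fc1ccccc1[C:5]([S:9][c:7]1ccccc1)=[O:3]`. The step drawn here, read from left to right, is a 1,3 shift of an aryl group from oxygen to sulfur in O-aryl thiono compounds.

I read the changes off the drawing. C7-S9 forms. C7-O3 breaks. O3-C5 rises to a double bond. C5-S9 drops to a single bond.

I have one set of structures to work with. The saddle point and the minima on both sides were optimised at B3LYP-D3(BJ)/def2-SVP. Every other level is a single point on those geometries. I have three questions. How high is the saddle point above the reactant? How far does that number differ from level to level? And how far does the reaction energy differ?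

What follows is electronic energy at B3LYP-D3(BJ)/def2-SVP in the gas phase, with each barrier counted from the reactant at its lowest located minimum, wherever nothing else is named. The saddle point has a 40.6 kcal/mol barrier above the reactant at its lowest located minimum, in electronic energy at B3LYP-D3(BJ)/def2-SVP in the gas phase. Now the single points, one functional after another, one basis set after another. The first gives a 38.7 kcal/mol barrier above the reactant at its lowest located minimum, in electronic energy at B3LYP-D3(BJ)/def2-TZVP//B3LYP-D3(BJ)/def2-SVP in the gas phase. The second brings a 44.6 kcal/mol barrier above the reactant at its lowest located minimum, in electronic energy at M06-2X/6-311+G(d,p)//B3LYP-D3(BJ)/def2-SVP in the gas phase. The third shows a 43.0 kcal/mol barrier above the reactant at its lowest located minimum, in electronic energy at ωB97X-D/6-311+G(d,p)//B3LYP-D3(BJ)/def2-SVP in the gas phase. The fourth gives a 43.1 kcal/mol barrier above the reactant at its lowest located minimum, in electronic energy at ωB97X-D/def2-TZVP//B3LYP-D3(BJ)/def2-SVP in the gas phase.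

Now the product side, in the same order. The step ends with a -10.5 kcal/mol reaction energy between the reactant and the product, each at its lowest located minimum, in electronic energy at B3LYP-D3(BJ)/def2-SVP in the gas phase. The first single point has a -12.7 kcal/mol reaction energy between the reactant and the product, each at its lowest located minimum, in electronic energy at B3LYP-D3(BJ)/def2-TZVP//B3LYP-D3(BJ)/def2-SVP in the gas phase. The second has a -10.4 kcal/mol reaction energy between the reactant and the product, each at its lowest located minimum, in electronic energy at M06-2X/6-311+G(d,p)//B3LYP-D3(BJ)/def2-SVP in the gas phase. The third brings a -11.4 kcal/mol reaction energy between the reactant and the product, each at its lowest located minimum, in electronic energy at ωB97X-D/6-311+G(d,p)//B3LYP-D3(BJ)/def2-SVP in the gas phase. The fourth shows a -12.0 kcal/mol reaction energy between the reactant and the product, each at its lowest located minimum, in electronic energy at ωB97X-D/def2-TZVP//B3LYP-D3(BJ)/def2-SVP in the gas phase.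

I return to the barrier and set each single point against the geometry's own level. Going from B3LYP-D3(BJ)/def2-SVP to B3LYP-D3(BJ)/def2-TZVP//B3LYP-D3(BJ)/def2-SVP, in electronic energy in the gas phase, lowers the barrier, counted from the reactant at its lowest located minimum, by 1.9 kcal/mol. Next, going from B3LYP-D3(BJ)/def2-SVP to M06-2X/6-311+G(d,p)//B3LYP-D3(BJ)/def2-SVP, in electronic energy in the gas phase, raises the barrier, counted from the reactant at its lowest located minimum, by 4.0 kcal/mol. Then, going from B3LYP-D3(BJ)/def2-SVP to ωB97X-D/6-311+G(d,p)//B3LYP-D3(BJ)/def2-SVP, in electronic energy in the gas phase, raises the barrier, counted from the reactant at its lowest located minimum, by 2.4 kcal/mol. And then, going from B3LYP-D3(BJ)/def2-SVP to ωB97X-D/def2-TZVP//B3LYP-D3(BJ)/def2-SVP, in electronic energy in the gas phase, raises the barrier, counted from the reactant at its lowest located minimum, by 2.5 kcal/mol.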